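Which bonds change in `COC[C@H:1]1[C:5](=O)[CH:8]=[C:6]1c1ccccc1>>COC/[CH:1]=[C:6](/c1ccccc1)[CH:8]=[C:5]=O`, and how does the barrier of this step stand among steps of its class?

The step drawn here, read from left to right, is an electrocyclic ring opening of a cyclobutenone to a vinylketene.

The one bond that has to be broken is C5-C1, a single bond of the ring. None has to be made between atoms that start unbonded: the remaining changes are changes of order along C5-C8, C8-C6 and C6-C1.

The reactant is a four-membered carbocycle with its atoms in the order C1, C5, C8, C6. C1 is the saturated ring carbon and a stereocentre: it bears one hydrogen and the methoxymethyl group, whose methylene carbon is joined directly to it. C5 is the ring carbonyl carbon, with its oxygen doubly bonded and C1 and C8 as its ring neighbours. C8 bears one hydrogen and is doubly bonded to C6. C6 bears the phenyl ring and closes the cycle through its single bond to C1. C1 thus lies between the carbonyl carbon and the phenyl-bearing alkene carbon.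

With C5-C1 broken, the ring is gone and the product is an open chain running from C1 through C6 and C8 to C5. C6-C1 rises to a double bond, C8-C6 drops to a single bond and C5-C8 rises to a double bond. C5 now bears its oxygen and C8, doubly bonded to each, as the central carbon of the ketene. C8 keeps its hydrogen, C6 its phenyl ring, and C1 its hydrogen and methoxymethyl group. The new double bond at C1 is drawn with the methoxymethyl group and the phenyl ring trans across it.

Electronic energies in the gas phase, barriers from the reactant at its lowest located minimum; both levels on geometries from B3LYP-D3(BJ)/def2-SVP. 27.5 kcal/mol at B3LYP-D3(BJ)/def2-SVP, 29.2 kcal/mol at ωB97M-V/def2-TZVP: this step's barrier moves by +1.7 kcal/mol between the two. For that change the class's median is +3.4 kcal/mol over 578 steps computed alike; eight of ten lie between +2.4 kcal/mol and +4.4 kcal/mol; this step lies under the lower end of that span. In eight of ten or more of these steps the class's median, added to the barrier at B3LYP-D3(BJ)/def2-SVP, gave the barrier at ωB97M-V/def2-TZVP to within 1.0 kcal/mol: on a next step of the class computed alike allow for that much. This step's own sum, 30.9 kcal/mol, misses its barrier at ωB97M-V/def2-TZVP by 1.7 kcal/mol: more than the allowance.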